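One bond has to break and one has to form in `C[C:2]#[N+:7][N-:5]/[CH:1]=[C:3](/C1CC1)[CH3:10]>>C/[CH:2]=[N:7]/[N:5]=[CH:1]\[C:3](C1CC1)=[CH2:10]`: H10-C10 breaks and H10-C2 forms. The step drawn here, read from left to right, is a [1,6] shift of hydrogen from a methyl group, cis to the dipole on the far carbon of the vinyl group, to the nitrile carbon of an N-vinyl nitrile imine, giving an azine. This shift is one of two rival steps of this nitrile imine, and this calculation does not show it to beat the other, ring closure to a 4H-pyrazole.

Now read the drawing atom by atom. H10 starts on C10, the methyl carbon attached to C3. C3 also carries a three-membered ring and is double-bonded to C1. C1, which bears one hydrogen, is joined to N5, N5 is joined to N7, and N7 is triple-bonded to C2. C2 carries the second methyl group and has no hydrogen at all in the reactant. N7 bears the formal plus charge and N5 the formal minus charge. The chain from C10 through C3, C1, N5 and N7 to C2 holds six atoms, and H10 passes from one end of it to the other.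

The rest of the drawing changes in the same step. C10-C3 rises to a double bond, which leaves C10 as a methylene end. C3-C1 drops to a single bond. C1-N5 rises to a double bond. N7-C2 goes from a triple bond to a double bond, and C2 now holds the former H10 beside its methyl group. The drawn product carries no formal charges, and the three-membered ring stands on C3 on both sides.

Energies are given in electronic energy at B3LYP-D3(BJ)/def2-SVP in the gas phase and a barrier is counted from the minimum at the reactant end of the path, unless something else is named. Charges are IAO charges and bond orders are Wiberg bond orders in the IAO basis. The path runs in one stage.

Look at H10 and its two carbons, C10 and C2: once 22% of the stretch of the path in which the bonds change lies behind, the electronic energy at B3LYP-D3(BJ)/def2-SVP in the gas phase has come to 12.7 kcal/mol above the minimum at the reactant end of the path; H10-C2 measures 1.80 Å (bond order 0.10), H10-C10 measures 1.12 Å (0.84).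

Where does the transition state lie? 52% of the stretch of the path in which the bonds change lies before the transition state. Judged by how far the bond changes have come at the transition state, 47% on average (under 40% early, over 60% late), the transition state is central; the per cent of the stretch says where it lies on the way, which is another measure.

How high is that transition state? The climb comes out as a 20.3 kcal/mol barrier in electronic energy above the minimum at the reactant end of the path at B3LYP-D3(BJ)/def2-SVP in the gas phase, with a 21.8 kcal/mol barrier in electronic energy above the minimum at the reactant end of the path at ωB97M-V/def2-TZVP//B3LYP-D3(BJ)/def2-SVP in the gas phase beside it.

Where does H10 stand between C10 and C2 at the close of the stretch in which the bonds change? Once 99% of the stretch of the path in which the bonds change lies behind, the electronic energy at B3LYP-D3(BJ)/def2-SVP in the gas phase has come to 3.7 kcal/mol above the minimum at the reactant end of the path; H10-C2 measures 1.10 Å (bond order 0.87), H10-C10 measures 2.02 Å (0.04).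

The path goes on beyond the point at 99% of that stretch: the energy there is still 23.6 kcal/mol above the minimum at the product end of the path. The calculation gives a -19.9 kcal/mol reaction energy in electronic energy between the minima at the two ends of the path at B3LYP-D3(BJ)/def2-SVP in the gas phase. This step's reaction energy is better taken from ωB97M-V/def2-TZVP, which on the same geometries gives -27.7 kcal/mol.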